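Which bonds have to be made and broken in the step `COC(=O)[C@@H]1C[C@@H:2]2[CH:7]=[CH:1][C@@:9]1(C(=O)OC)[C:6](=O)[O:8]2>>COC(=O)[C@@H]1C[CH:2]=[CH:7][CH:1]=[C:9]1C(=O)OC.O=[C:6]=[O:8]`, and what stands on each side of it?

As drawn, from left to right, this step is a retro-Diels-Alder loss of carbon dioxide from the bicyclic adduct of a 2-pyrone and an alkene.

C9-C6 and C2-O8 have to break, and no new bond joins two atoms that were apart in the reactant; the remaining changes lie in bonds already present. C9-C1 rises to a double bond, C7-C2 rises to a double bond, C1-C7 drops to a single bond, and O8-C6 rises to a double bond.

The reactant is a bicyclic diester: a six-membered carbocycle spanned by a two-atom lactone bridge. That bridge runs from C9 through the carbonyl carbon C6 and the oxygen O8 to C2. C1 and C7 form the one carbon-carbon double bond of the reactant, with C1 bonded to C9 and C7 bonded to C2, and each of the two bears one hydrogen. C2 bears one hydrogen and a bond to the ring methylene carbon. C9 bears no hydrogen: its four bonds go to C1, to C6, to the carbonyl carbon of a methyl ester group, and to the ring carbon that bears the other methyl ester group.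

One product is a monocyclic diester, a six-membered carbocycle with two carbon-carbon double bonds, one between C9 and C1 and one between C7 and C2, joined through C1-C7. The ester group on C9 now stands on a doubly bonded carbon. The other product is carbon dioxide, in which C6 holds O8 and the carbonyl oxygen of the former bridge.

By reaction energy is meant the difference between the separate, relaxed molecules of the two sides; the energies are electronic, in the gas phase; one set of geometries, optimised at B3LYP-D3(BJ)/def2-SVP, serves both levels.

At B3LYP/def2-SVP this step's reaction energy is -15.9 kcal/mol; at B3LYP-D3(BJ)/def2-SVP it is -8.3 kcal/mol; the shift is +7.6 kcal/mol.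

In this class, with 384 steps counted, shifts run from +5.5 kcal/mol to +7.2 kcal/mol in eight cases of ten, with a median of +6.2 kcal/mol; this step, one of those counted, lies over that span.

On a further step of the class, its reaction energy at B3LYP/def2-SVP plus 6.2 kcal/mol stands for the one at B3LYP-D3(BJ)/def2-SVP, allowing 1.0 kcal/mol, that span's farthest reach from its median; it is the shift's spread that the margin measures: how near either level comes to the true value is another matter.

On this step: -15.9 kcal/mol plus 6.2 kcal/mol gives -9.7 kcal/mol; the calculation at B3LYP-D3(BJ)/def2-SVP has -8.3 kcal/mol; the difference, 1.4 kcal/mol, is outside the margin.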